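`COc1cccc([C-:2]([CH:1]=[CH2:8])[N+:6](C)=[CH2:9])c1`

The bond to make is C9-C8, and the change as drawn is `COc1cccc([C-:2]([CH:1]=[CH2:8])[N+:6](C)=[CH2:9])c1>>COc1cccc([C:2]2=[CH:1][CH2:8][CH2:9][N:6]2C)c1`. As drawn, from left to right, this step is a 1,5-electrocyclisation of a C-vinyl azomethine ylide. No bond has to break outright; the work lies in moving the double bonds along the chain.

Reading the drawing as a chemist at the hood: C2 carries the formal negative charge, N6 carries the formal positive charge, and N6 is double-bonded to C9. C1 is joined to C2 and double-bonded to C8. Across the arrow, C2-C1 rises to a double bond, C1-C8 drops to a single bond and N6-C9 drops to a single bond. The product holds a five-membered ring with one nitrogen in it. As for the groups, C2 bears a benzene ring with a methoxy group, N6 bears a methyl group, and C8 and C9 are both plain methylene ends.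

That leaves some practical questions. How far apart are the two methylene ends at the top of the pass? How much of the new bond exists by then, and where do the three other bonds stand? What happens to the charge on the two carbons that join? How high is the climb, and where does the step finish?

The charges are IAO charges and the bond orders are of Wiberg's kind, in the IAO basis, at B3LYP-D3(BJ)/def2-SVP. Start with the distance. The optimised transition state shows a C9-C8 distance of 2.46 Å at the transition state, set against a C9-C8 distance of 1.54 Å at the product end of the path. That saddle point has a single imaginary frequency of 425i cm-1. Looking at the new link, the calculation has C9-C8 with a bond order of 0.41 at the transition state, and C9-C8 has made 30% of its change in bond order. Along the rest of the chain, the same structure has C2-C1 with a bond order of 1.44, N6-C9 with a bond order of 1.31 and C1-C8 with a bond order of 1.48. This is an early transition state. The path has a single stage.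

Now the two carbons that join. One end shows C9 with a charge of -0.31 e at the reactant end of the path, then C9 with a charge of -0.25 e at the transition state. The other end shows C8 with a charge of -0.35 e at the reactant end of the path, then C8 with a charge of -0.35 e at the transition state.

On to the energy. Barriers are counted from the minimum at the reactant end of the path; unless something else is named they are given in enthalpy, in the gas phase, at ωB97M-V/def2-TZVP//B3LYP-D3(BJ)/def2-SVP. How much does the climb depend on the method? With the saddle point and the minima on both sides kept as optimised at B3LYP-D3(BJ)/def2-SVP, the barrier in enthalpy above the minimum at the reactant end of the path in the gas phase comes to 7.1 kcal/mol at B3LYP-D3(BJ)/def2-SVP, 7.5 kcal/mol at B3LYP-D3(BJ)/def2-TZVP, 7.4 kcal/mol at M06-2X/6-311+G(d,p), 6.0 kcal/mol at PBE0-D3(BJ)/def2-SVP and 6.0 kcal/mol at ωB97M-V/def2-TZVP. Does a surrounding medium move that barrier? Going from the gas phase to the SMD (solvation model based on density) continuum model of acetonitrile at B3LYP-D3(BJ)/def2-SVP, in electronic energy, moves the barrier, counted from the reactant at its lowest located minimum, by 0.8 kcal/mol, which counts as about the same. For the other medium, going from the gas phase to the SMD (solvation model based on density) continuum model of toluene at B3LYP-D3(BJ)/def2-SVP, in electronic energy, moves the barrier, counted from the reactant at its lowest located minimum, by 0.4 kcal/mol, which counts as about the same. Where does the step finish? The path ends with a -47.5 kcal/mol reaction energy in enthalpy between the minima at the two ends of the path at ωB97M-V/def2-TZVP//B3LYP-D3(BJ)/def2-SVP in the gas phase.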